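How far along its path does the saddle point of this step lie, `C1C[N+:3]([O-:7])=[CH:2]C1.C[CH:6]=[S:5]>>C[C@@H:6]1[O:7][N:3]2CCC[C@H:2]2[S:5]1`, and where does that stand among steps of its kind?

Start with the bonds. Two new single bonds have to be made: C2-S5 and O7-C6. Two drawn double bonds have to go as well: C2-N3 drops to a single bond, and S5-C6 drops to a single bond. Nothing drawn breaks outright. C2, S5, O7 and C6 each keep the neighbours they started with, and each takes on one new neighbour.

Now the molecules. The nitrone, `C1C[N+:3]([O-:7])=[CH:2]C1`, is a ring of five atoms: N3, C2 and three methylene groups. The double bond in that ring runs between N3 and C2. N3 carries a formal plus charge, and O7, bound to N3 alone, carries a formal minus charge. The other molecule, `C[CH:6]=[S:5]`, has three heavy atoms: S5 doubly bound to C6, and C6 bound to a methyl group.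

As drawn, from left to right, this step is a 1,3-dipolar cycloaddition of a nitrone to a thiocarbonyl group.

Next, look at what sits at each reacting atom. C2 bears one hydrogen and one ring methylene group. N3 bears a ring methylene group too, and the three methylene groups link C2 and N3 around the ring. O7 bears nothing beyond N3. C6 bears one hydrogen and the methyl group. S5 bears nothing beyond C6. The chain of C2, N3 and O7 has C2 and O7 as its ends, and these two ends take up the two atoms of the thiocarbonyl group: C2 goes to S5, and O7 goes to C6.

The product is `C[C@@H:6]1[O:7][N:3]2CCC[C@H:2]2[S:5]1`, and its formal charges are gone. N3 is bound to O7, C2 and a ring methylene group. C2 bears S5, N3, a hydrogen and a ring methylene group. C6 bears O7, S5, a hydrogen and the methyl group. The original ring of five atoms stays, and a new ring of five atoms has closed through C2, S5, C6, O7 and N3. The two rings share the C2-N3 bond. C2 and C6 are each drawn with a fixed configuration.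

At the saddle point the reacting atoms C2, N3, O7, C6 and S5 form a ring of five atoms, and the shape is exo.

A bond's progress is the share made of its change in Wiberg bond order from end to end of the path; the energies, electronic, in the gas phase, at B3LYP-D3(BJ)/def2-SVP, count from the complex of the two partners. 2.1 kcal/mol is the barrier, -16.4 kcal/mol the reaction energy. The saddle point has C2-S5 at 2.56 Å (bond order 0.30) and O7-C6 at 1.98 Å (bond order 0.41). On the mean the two forming bonds have come 32% of their way at the saddle point; the 32 steps of its class computed alike show a median of 34%, eight of ten between 28% and 39%: this step lies inside that span. Up to a reaction energy of -15.2 kcal/mol, their median, these steps make up the more downhill half, with saddle points at a median of 32%; the other half at 37%: in this class the bonds have come less far at the saddle points of the more downhill steps; this step is of the more downhill half. Beside two other classes computed alike, from the most downhill on, each with its median reaction energy and the median of how far the bonds have come at its saddle points: 84 steps of the kind a gas-phase insertion of a singlet carbene into the O-H bond of a single alcohol molecule: -62.1 kcal/mol, 50%; this step's own class, 32 steps: -15.2 kcal/mol, 34%; 73 steps of the kind a 1,5-electrocyclisation of a vinyldiazo compound to a 3H-pyrazole: -2.4 kcal/mol, 41%. In this step's class the bonds have come within 6 points of the class's median in eight of ten or more of the steps: so much to allow for on a next step of the class; less far the more downhill that next step is. At the more reliable ωB97M-V/def2-TZVP the median reaction energy for the 1,5-electrocyclisation of a vinyldiazo compound to a 3H-pyrazole would be about -9 kcal/mol in place of -2.4 kcal/mol.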